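Notes for later, starting at the reactant end, where the two partners are separate molecules and every bond is as drawn. The reaction as drawn: `C/[N+:7]([CH2-:6])=[CH:1]\c1ccc([N+](=O)[O-])cc1.FC(F)[C:2]#[CH:9]>>C[N:7]1[CH2:6][C:2](C(F)F)=[CH:9][C@H:1]1c1ccc([N+](=O)[O-])cc1`.

As drawn, from left to right, this step is a 1,3-dipolar cycloaddition of an azomethine ylide to an alkyne.

Left partner now. N7 is its centre: it carries a methyl group, a single bond to the methylene carbon C6 and a double bond to C1, and it bears the formal positive charge. C6 bears the formal negative charge. C1 holds one hydrogen and the nitrophenyl ring. Right partner: an alkyne, with C2 and C9 joined by the triple bond, the difluoromethyl group on C2 and a hydrogen on C9.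

Now the product side. C1 is joined to C9 and C6 is joined to C2, so two new bonds form, C1-C9 and C6-C2, and a ring of five atoms closes: N7, C6, C2, C9, C1. C1-N7 drops to a single bond. C9-C2, a triple bond in the alkyne, stands as a double bond in the ring, with the difluoromethyl group on C2. N7 keeps its methyl group and is drawn with no formal charge. C1 is a stereocentre in the product, carrying its hydrogen, the nitrophenyl ring, N7 and C9.

Conventions for everything below: energies are given in electronic energy at B3LYP-D3(BJ)/def2-SVP in the gas phase and a barrier is counted from the complex of the two partners, unless something else is named. For the bonds, by bond order is meant the Wiberg bond order in the IAO basis.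

In the calculation, the path runs in one stage.

Where does the transition state lie? The transition state lies at 27% of the stretch of the path in which the bonds change.

How high does it stand? The calculation puts it at a 3.9 kcal/mol barrier in electronic energy above the complex of the two partners at B3LYP-D3(BJ)/def2-SVP in the gas phase. Right beside that goes a 3.1 kcal/mol barrier in electronic energy above the complex of the two partners at ωB97M-V/def2-TZVP//B3LYP-D3(BJ)/def2-SVP in the gas phase.

How far have the two forming bonds come at the transition state? The two forming bonds have made 19% of their change in bond order at the transition state, on average: by that measure (under 40% early, over 60% late) it is early; where it lies on the way, in per cent of the stretch, is another measure.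

Beyond the saddle point, keep an eye on the pairs C1 with C9 and C6 with C2. 49% into the stretch of the path in which the bonds change, the electronic energy at B3LYP-D3(BJ)/def2-SVP in the gas phase stands at 2.6 kcal/mol below the complex of the two partners; C1-C9 is 2.23 Å long (bond order 0.47), C6-C2 is 2.12 Å long (0.52).

Stay on C1, C9, C6 and C2 for the next point. 97% into that stretch the energy stands at -52.4 kcal/mol; C1-C9 is 1.61 Å long (bond order 0.95), C6-C2 is 1.55 Å long (0.96).

The path goes on beyond the point at 97% of that stretch: the energy there is still 22.6 kcal/mol above the minimum at the product end of the path. For the step, the calculation gives a -75.0 kcal/mol reaction energy in electronic energy between the minima at the two ends of the path at B3LYP-D3(BJ)/def2-SVP in the gas phase.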